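`[N-:5]=[N+:9]=[O:2].CC[C:6](C(=O)OC)=[CH2:1]>>CC[C@@:6]1(C(=O)OC)[N:5]=[N:9][O:2][CH2:1]1`. As drawn, a linear triatomic of two nitrogens and an oxygen meets an acrylate ester whose double bond carries an ethyl group and a methyl ester group at one carbon and ends in a methylene group. A ring of five atoms closes. Two bonds form, O2-C1 and N5-C6, and no bond breaks. In the naming used below, partner A is `[N-:5]=[N+:9]=[O:2]`, which bears O2, N5 and N9, and partner B is `[CH2:1]=[C:6](CC)C(=O)OC`, which bears C1 and C6. For the starting point of the computed path, the reactant end of the path is one complex in which the two partners lie side by side.

In e, and in the order reactant end of the path, transition state, product end, the labelled atoms bear these IAO charges, at B3LYP-D3(BJ)/def2-SVP: O2 -0.29, -0.26, -0.26; N9 0.48, 0.30, 0.09; N5 -0.18, -0.16, -0.16; C1 -0.25, -0.18, -0.09; C6 -0.04, -0.03, 0.05. N9 is the central nitrogen of partner A, drawn with a formal positive charge between N5 and O2, and among the labelled atoms N9 has become more negative by 0.18 e on the way to the transition state, more than any other. C1 and C6 are the two alkene carbons, and across the pair of molecules partner B as a whole bears a net charge of +0.12 e at the transition state: it has given up that much negative charge to the other partner.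

Once more in the order reactant end of the path, transition state, product end, the bonds that change have these Wiberg orders (IAO basis, at B3LYP-D3(BJ)/def2-SVP): O2-C1 0.00, 0.40, 0.93; N5-C6 0.00, 0.39, 0.94; O2-N9 1.54, 1.37, 1.05; C1-C6 1.87, 1.42, 0.98; N5-N9 2.36, 2.11, 1.91. A synchronicity of 1 would mean that the bonds that form or break (O2-C1 and N5-C6) have all gone through the same share of their change in bond order at the transition state; it is 0.98, and the bonds that only change their order are not counted in it. O2-C1 joins the terminal oxygen of partner A to the methylene carbon, while N5-C6 joins the terminal nitrogen to the carbon that holds the ethyl and ester groups; in the mode that belongs to the single imaginary frequency of 447i cm-1 at the transition state, O2-C1 has the largest share of the stretching of the two forming bonds: 55%. N9 takes part in neither new bond, yet both of its ring bonds, O2-N9 and N5-N9, are among those that change in computed bond order, although N5-N9 is drawn as a double bond in reactant and product alike. Added up over the changing bonds that end at one atom, the Wiberg orders at the reactant end of the path, at the transition state and at the product end come to: N9 (O2-N9 and N5-N9): 3.90, 3.48, 2.96, at the transition state neither lowest nor highest by as much as 0.10. With the reacting atoms O2, N9, N5, C6 and C1 arranged in a ring of five atoms at the transition state, and the ester carbonyl group s-cis to the C1-C6 double bond, the calculation yields a barrier of 28.3 kcal/mol in electronic energy above the separated molecules at ωB97M-V/def2-TZVP//B3LYP-D3(BJ)/def2-SVP in the gas phase.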